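`O=c1o[c:6](C(F)(F)F)[cH:7][cH:2][cH:4]1.OC[C:9]#[CH:1]`

Let us begin with the left-hand molecule, a single ring of six atoms. The trifluoromethyl group sits on C6, and C6 is bonded to the ring oxygen. The ring oxygen is bonded on its other side to the carbonyl carbon, and that carbonyl carbon is bonded to C4. C4, C2 and C7 each carry one hydrogen, and C2 and C7 stand in the ring between C4 and C6. In the other molecule, the hydroxymethyl group sits on C9, and C1, at the other end of the triple bond, carries one hydrogen.

We write the step out in full: `O=c1o[c:6](C(F)(F)F)[cH:7][cH:2][cH:4]1.OC[C:9]#[CH:1]>>O=C1O[C@@:6]2(C(F)(F)F)[CH:7]=[CH:2][C@@H:4]1[CH:1]=[C:9]2CO`

The step drawn here, read from left to right, is a Diels-Alder reaction of a 2-pyrone with an alkyne.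

Reading the two sides against each other, we see that C4-C1 forms and C6-C9 forms, and those are the two new bonds. In the drawn product, C2-C7 rises to a double bond, while C4-C2 and C7-C6 each drop to a single bond. The triple bond between C1 and C9 stands as a double bond on the right-hand side. C4 and C6 end up joined by three bridges: the carbonyl carbon with the ring oxygen, C1 with C9, and C2 with C7. The hydroxymethyl group on C9 and the trifluoromethyl group on C6 sit on neighbouring carbons there.

Before we go along the path, we agree on our terms. For us, the bond orders are of Wiberg's kind, in the IAO basis. Also, unless something else is named, an energy here is an electronic energy at B3LYP-D3(BJ)/def2-SVP in the gas phase, and a barrier is counted from the complex of the two partners.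

Let us put our eyes on the pair C4-C1 and C6-C9. 25% into the stretch of the path in which the bonds change, the electronic energy at B3LYP-D3(BJ)/def2-SVP in the gas phase stands at 23.2 kcal/mol above the complex of the two partners; C4-C1 is 2.36 Å long (bond order 0.17), C6-C9 is 2.48 Å long (0.14).

Where does the transition state lie? The transition state comes at 40% of the stretch of the path in which the bonds change.

How high is the barrier? We get a 26.3 kcal/mol barrier in electronic energy above the complex of the two partners at B3LYP-D3(BJ)/def2-SVP in the gas phase. Beside it, the calculation gives a 29.3 kcal/mol barrier in electronic energy above the complex of the two partners at ωB97M-V/def2-TZVP//B3LYP-D3(BJ)/def2-SVP in the gas phase.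

How far have the bond changes come at that saddle point? Judged by how far the bond changes have come at the transition state, 33% on average (under 40% early, over 60% late), the transition state is early; the per cent of the stretch says where it lies on the way, which is another measure. The path runs in one stage.

Now we return to C4-C1 and C6-C9 once more. 97% into the stretch of the path in which the bonds change, the electronic energy at B3LYP-D3(BJ)/def2-SVP in the gas phase stands at 16.0 kcal/mol below the complex of the two partners; C4-C1 is 1.58 Å long (bond order 0.94), C6-C9 is 1.72 Å long (0.88). The point at 97% of that stretch is not the path's end: its energy stands 15.6 kcal/mol above the minimum at the product end of the path. The step has a -31.6 kcal/mol reaction energy in electronic energy between the minima at the two ends of the path at B3LYP-D3(BJ)/def2-SVP in the gas phase.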